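To the forecaster, the first thought on seeing `Cc1co[cH:8][n:3]1` beside `Cc1c[o+][c-:8][nH:3]1` was that only one hydrogen would have to move. The drawn structures say as much. H8 sits on C8, the ring carbon between the oxygen and N3. In the product the former H8 sits on N3, and C8 is drawn with a negative formal charge next to a positively charged oxygen. C8-H8 breaks and N3-H8 forms. The ring atoms keep their neighbours, and the methyl group stays on its carbon. The reacting atoms C8, H8 and N3 close a ring of three atoms at the transition state.

What would have to be known to guess the barrier? The forecaster reasoned that the hydrogen would have to bridge two adjacent ring atoms. It reasoned that in such a bridge the hydrogen could line up neither with the orbital it leaves nor with the one it enters. The forecaster argued that the ring would give up its special stabilisation on the way (probably a mistake, since such a shift keeps the aromatic π sextet), and that the product should recover only a weaker kind. It thought that the divalent carbon and the separated charges would put the product well above the reactant. The forecaster concluded that both costs should stack up into a very high barrier.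

What would have to be known to place the hydrogen? The forecaster reasoned that a product lying so high should pull the transition state toward itself. It expected the hydrogen to have crossed more than the middle of the carbon-nitrogen edge. It guessed that the breaking bond would be clearly stretched, and that the forming bond would already be the shorter of the two.

Now the geometry. How long is the bond that must break, to begin with? The calculation gives C8-H8 at 1.09 Å at the reactant end of the path. What length must the new bond reach? It gives N3-H8 at 1.01 Å at the product end of the path. Between these ends lies the saddle point, where the calculation finds 1.26 Å for N3-H8 and 1.31 Å for C8-H8 at the transition state.

Lengths alone do not say how much bonding is left, and for that a convention is needed: the charges are IAO charges and the bond orders are of Wiberg's kind, in the IAO basis, at B3LYP-D3(BJ)/def2-SVP. The bridging hydrogen then shows a C8-H8 bond order of 0.46 at the transition state and an N3-H8 bond order of 0.42. Counted as progress, C8-H8 has made 51% of its change in bond order, and N3-H8 has made 46% of its change in bond order. As for the pair, C8-H8 and N3-H8 are about equally far along at the transition state. The calculation also gives a synchronicity of 0.96 at the transition state, and the path has a single stage.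

Where does the charge go while the hydrogen is in the bridge? The calculation gives 0.16 e on C8 at the reactant end of the path and -0.03 e on C8 at the transition state. For the hydrogen it gives 0.16 e on H8 at the reactant end of the path and 0.28 e on H8 at the transition state.

How high is the climb? An energy needs its terms stated: the level is ωB97M-V/def2-TZVP//B3LYP-D3(BJ)/def2-SVP in the gas phase and the energies are given in electronic energy, unless something else is named; a barrier is counted from the minimum at the reactant end of the path. The calculation gives a 73.4 kcal/mol barrier in electronic energy above the minimum at the reactant end of the path at ωB97M-V/def2-TZVP//B3LYP-D3(BJ)/def2-SVP in the gas phase. For the two ends of the path it gives a reaction energy of 29.1 kcal/mol in electronic energy between the minima at the two ends of the path at ωB97M-V/def2-TZVP//B3LYP-D3(BJ)/def2-SVP in the gas phase.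

The guesses can now be taken one at a time. On the height: the blind forecast of 72.0 kcal/mol for the barrier in electronic energy above the minimum at the reactant end of the path at ωB97M-V/def2-TZVP//B3LYP-D3(BJ)/def2-SVP in the gas phase came out 1.4 kcal/mol too low, which counts as a hit. On the forming bond: the blind forecast of 1.30 Å for N3-H8 at the transition state came out 0.04 Å too long, which counts as a hit. On the breaking bond: the forecast of 1.33 Å for C8-H8 came out 0.02 Å too long, which counts as a hit. On the place of the saddle point along the path: the blind forecast that the transition state would be late does not hold: the transition state is central.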